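`[CH:9]#[N+:2][O-:7].C[CH:5]=[S:3]>>C[C@@H:5]1[O:7][N:2]=[CH:9][S:3]1`

`[CH:9]#[N+:2][O-:7].[CH2:5]=[S:3]>>[CH:9]1=[N:2][O:7][CH2:5][S:3]1`

As drawn, from left to right, either reaction is a 1,3-dipolar cycloaddition of a nitrile oxide to a thiocarbonyl group.

The nitrile oxide is the same in both reactions: a chain of C9, N2 and O7, with a hydrogen on C9, a triple bond from C9 to N2, a formal positive charge on N2 and a formal negative charge on O7. The other partner is thioacetaldehyde in the methyl member and thioformaldehyde in the hydrogen member, each with a carbon-sulfur double bond between C5 and S3. In both reactions two bonds form, C9-S3 and O7-C5. S3-C5 drops to a single bond and C9-N2 drops to a double bond, and no pair of bonded atoms comes apart. The one group that changes stands on C5, an atom that gains a bond: a methyl group in the methyl member, a hydrogen in the hydrogen member. Each product is a five-membered ring running C5, O7, N2, C9, S3 and back to C5, with C5 a stereocentre in the methyl member's product.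

All barriers here are electronic energies in the gas phase; either member's barrier starts from the separated molecules; at 1.0 kcal/mol or less a gap counts as too close to call; the energies at both levels rest on the geometries optimised at B3LYP-D3(BJ)/def2-SVP.

The barriers at M06-2X/def2-TZVP are 6.7 kcal/mol for the methyl member and 4.9 kcal/mol for the hydrogen member; the hydrogen member's is the lower by 1.8 kcal/mol.

At ωB97M-V/def2-TZVP one finds a barrier of 5.0 kcal/mol for the methyl member and of 3.4 kcal/mol for the hydrogen member; the hydrogen member's is the lower by 1.6 kcal/mol.

With the change of level the methyl member's barrier moves by -1.7 kcal/mol and the hydrogen member's by -1.5 kcal/mol; with its sign, as the hydrogen member's barrier less the methyl member's, the gap reads -1.8 kcal/mol and then -1.6 kcal/mol: a move of 0.2 kcal/mol.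

Among 50 counted pairs that 46 reactions of the class form, by size, the median move is 2.2 kcal/mol for a barrier and 0.3 kcal/mol for a gap, and eight gaps of ten move by 0.7 kcal/mol or less; of the 31 pairs whose gap is called at M06-2X/def2-TZVP, the order is kept at ωB97M-V/def2-TZVP by 31, turned round by none and too close to call for none; this pair is among those counted.

With a further pair of the class in view, carry the gap over from M06-2X/def2-TZVP to ωB97M-V/def2-TZVP unchanged and allow 0.7 kcal/mol, which covers eight cases of ten; the barriers themselves move at least twice as far: 2.2 kcal/mol in the median against 0.3 kcal/mol; these numbers leave aside how near either level comes to the truth.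

This pair's gap moves by 0.2 kcal/mol, within the 0.7 kcal/mol that eight of ten keep; and the order stands: the lower barrier is the hydrogen member's at M06-2X/def2-TZVP and at ωB97M-V/def2-TZVP.

How often such an estimate holds was counted on some computed cases of the class; for further cases it may hold less often.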